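`C[CH:7]1OC(=O)[C:4]1=O.O=[C:8]=[O:5]`

As drawn, a methyl group, a hydrogen and the ring oxygen sit on C7 of `C[CH:7]1OC(=O)[C:4]1=O`, and a ketone oxygen and the lactone carbonyl carbon sit on its neighbour C4. The other molecule is carbon dioxide, `O=[C:8]=[O:5]`, whose carbon C8 carries O5 and a second oxygen, each by a double bond. The step as a whole is drawn as `C[CH:7]1OC(=O)[C:4]1=O.O=[C:8]=[O:5]>>C[CH:7]1OC(=O)[C:4](=O)[O:5][C:8]1=O`. The class of this step gathers steps that start from two molecules, drawn from a public data set and recomputed alike, in each of which, as here, a carbon-carbon bond forms, a carbon-oxygen bond forms, a carbon-carbon bond breaks and a carbon-oxygen double bond becomes a single bond. In the steps of one class the same bonds change and the same ones share an atom; the members have at most 10 non-hydrogen atoms. The ring partner is a four-membered lactone, closed through the ring oxygen, the lactone carbonyl carbon, C4 and C7. C7-C4 is the ring bond that breaks. C7-C8 forms, joining the methyl-bearing carbon to the carbon of carbon dioxide. C4-O5 forms, joining the ketone carbon to one oxygen of the same molecule. C8-O5 drops to a single bond. At the saddle point the reacting atoms form a ring of four atoms: C7 and C4 of the lactone, C8 and O5 of carbon dioxide. In the product, `C[CH:7]1OC(=O)[C:4](=O)[O:5][C:8]1=O`, C8 and O5 stand between C7 and C4 in a six-membered ring. C7 now bears the carbonyl carbon C8 in place of the ketone carbon; C4 bears O5 in place of C7, and O5 links two carbonyl carbons as the oxygen of an anhydride. Gas phase, electronic energies, barriers from the separated molecules; the geometries come from B3LYP-D3(BJ)/def2-SVP. From B3LYP/def2-SVP to B3LYP-D3(BJ)/def2-SVP this step's barrier goes from 62.9 kcal/mol to 57.7 kcal/mol: by -5.2 kcal/mol. In its class, 73 steps computed alike, the same change comes to -5.4 kcal/mol in the median and to between -7.3 kcal/mol and -4.3 kcal/mol in eight of ten: this step lies inside that span. For a next step of this class computed alike, add the class's median to its barrier at B3LYP/def2-SVP and allow 1.9 kcal/mol either way for the barrier at B3LYP-D3(BJ)/def2-SVP: in the class itself that held for eight of ten or more of the steps. This step's own two misses: 5.2 kcal/mol with nothing added, 0.2 kcal/mol with the median added (57.5 kcal/mol against 57.7 kcal/mol); the second is within the allowance. This step is one of the 73 steps counted.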